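Which bonds change in the step `[CH3:1][OH:6].COC(=O)c1ccc([C:7](C(F)F)=[O:9])cc1>>[CH2:1]=[O:6].COC(=O)c1ccc([C@H:7](C(F)F)[OH:9])cc1`, and what barrier does the step have?

H1-C7 and H6-O9 have to be made, and H1-C1 and O6-H6 have to be broken. The step drawn here, read from left to right, is an uncatalysed transfer of two hydrogens from an alcohol to a carbonyl group.

The alcohol is methanol, `[CH3:1][OH:6]`. C1 is its methyl carbon and carries three hydrogens, H1 among them. O6 is its hydroxyl oxygen and carries H6. The carbonyl partner is `COC(=O)c1ccc([C:7](=[O:9])C(F)F)cc1`, a benzene ring with two substituents para to each other: a methyl ester group and a difluoroacetyl group. C7 is the ketone carbon of the difluoroacetyl group. It is bound to the ring and to the difluoromethyl carbon, and O9 sits on it through a double bond. The ester group, the ring and the two fluorine atoms have no bond on the list of changes, and each stands the same on both sides of the drawing.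

In this one step, H1 passes from C1 to C7 and H6 passes from O6 to O9. C1-O6 rises to a double bond, and C7-O9 drops to a single bond. C1 keeps its two other hydrogens, and the methanol fragment leaves as formaldehyde, `[CH2:1]=[O:6]`. The other product is the secondary alcohol `COC(=O)c1ccc([C@@H:7]([OH:9])C(F)F)cc1`. Its new bonds are H1-C7 and H6-O9: C7 now bears the former H1, a hydroxyl group, the ring and the difluoromethyl group, and it is a stereocentre, drawn with one configuration.

Geometries from B3LYP-D3(BJ)/def2-SVP; on them electronic energies in the gas phase, barriers from the separated molecules. At B3LYP/def2-SVP this step's barrier is 26.2 kcal/mol, at B3LYP-D3(BJ)/def2-SVP 21.5 kcal/mol: a move by -4.7 kcal/mol. Its class, 38 steps computed alike, has a median of -4.9 kcal/mol for that change, with eight of ten from -7.0 kcal/mol to -4.0 kcal/mol: this step lies inside that span. For a next step of this class computed alike: add the class's median to the barrier at B3LYP/def2-SVP and allow for 2.1 kcal/mol: so near the sum came to the barrier at B3LYP-D3(BJ)/def2-SVP in eight of ten or more of these steps. Tried on this step: 21.3 kcal/mol expected, 21.5 kcal/mol found at B3LYP-D3(BJ)/def2-SVP: off by 0.2 kcal/mol, inside the allowance. B3LYP-D3(BJ)/def2-SVP puts this step's barrier too low: on the same geometries ωB97M-V/def2-TZVP gives 30.6 kcal/mol.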